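Let us look at what sits around the two reacting atoms in `O=C(NCc1ccccc1)c1c2c([n:9]cn(CC(C)C)c2=O)oc1C.C[CH2:7][Br:3]>>CC(Cn1c[n+:9](c2c(c1=O)c(c(o2)C)C(=O)NCc1ccccc1)[CH2:7]C)C.[Br-:3]`. N9 is a nitrogen of the six-membered ring of the substrate. On one side it has a ring carbon bearing one hydrogen, and on the other a fusion carbon that also carries the oxygen of the five-membered ring. The other nitrogen of that six-membered ring carries the isobutyl group, and a carbonyl group stands next to it. C7 is the methylene carbon of the bromoethane. It bears Br3 and a methyl group. On the left we draw two neutral molecules; on the right we draw a cation with a positive N9 and a bromide anion.

In kind, the step is an SN2 attack on an alkyl halide by a pyridine-type nitrogen.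

One bond forms, N9-C7, and one bond breaks, C7-Br3. Let us hear what a forecaster reasoned from the structures alone. The forecaster judged N9 a poor nucleophile. The forecaster reasoned that the carbonyl group on that ring would pull electron density from N9. It argued that the oxygen-bearing neighbour of N9 would withdraw electrons through the bonds. It expected the methyl group on C7 to add to the barrier. It thought that two neutral partners giving a charge pair would find help only in their mutual attraction and in the polarisability of the large substrate. The forecaster concluded that the saddle point should be late. It expected C7-Br3 to be strongly stretched there, and it expected the forming N9-C7 bond to be fairly advanced.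

Now we turn to the calculation, with the two bonds in hand. For reference it has C7-Br3 of length 1.95 Å in the path's first minimum and N9-C7 measuring 1.49 Å at the product end of the path. How long are the two bonds at the saddle point? The optimised structure shows N9-C7 at 1.91 Å and C7-Br3 at 2.59 Å in the transition structure. On the bond to nitrogen, the forecast of 2.00 Å for N9-C7 is 0.09 Å longer than the calculated value. The guess of 2.60 Å for C7-Br3 is 0.01 Å longer than the calculated value.

How far has each bond changed in that picture? Charges and Wiberg bond orders are from GFN2-xTB. Read that way, the same structure carries a bond order of 0.36 for N9-C7 at the saddle point and a bond order of 0.50 for C7-Br3.

That leaves the height of the step. The neural network potential OrbMol v2 yielded both energies and geometries. Gas-phase electronic energy is meant, counted from the complex of the two partners, unless said otherwise. For this step the calculation shows a 39.2 kcal/mol barrier. The blind forecast of 31.0 kcal/mol for the barrier lies 8.2 kcal/mol under the calculated value. The path started from a single initial conformer. The potential was built to copy ωB97M-V/def2-TZVPD.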